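Start with what sits on and next to the reacting atoms in `N#C[C:2]1=[C:4](C#N)[C@@H:3]2[CH2:8][CH2:1][C@H:7]1[CH:5]=[C:10]2c1c(F)c(F)c(F)c(F)c1F>>N#C[c:2]1[c:4](C#N)[cH:3][c:10](-c2c(F)c(F)c(F)c(F)c2F)[cH:5][cH:7]1.[CH2:8]=[CH2:1]`: a cyano group on C2, a cyano group on C4, a pentafluorophenyl group on C10. The step drawn here, read from left to right, is a retro-Diels-Alder loss of an alkene from a bicyclooctadiene to an arene.

Now the reactant, piece by piece from the drawing. C3 and C7 are the two bridgeheads, each a ring carbon with one hydrogen, and three bridges of two carbons run between them. One bridge is C4-C2, drawn as a double bond, with a cyano group at each end: C4 is bonded to C3, and C2 is bonded to C7. Another is C5-C10, also drawn as a double bond: C10 is bonded to C3 and carries the pentafluorophenyl group, while C5 is bonded to C7 and carries one hydrogen. The third is C1-C8, two methylene carbons with single bonds throughout: C8 is bonded to C3, and C1 is bonded to C7. Each pair of bridges, with the two bridgeheads, makes a six-membered ring. So C3 has the aryl-bearing C10 and the cyano-bearing C4 as neighbours, and C7 has the hydrogen-bearing C5 and the cyano-bearing C2.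

Two bonds break, C3-C8 and C7-C1, and both belong to the methylene bridge. C1-C8 rises to a double bond, and that bridge leaves as ethene, `C=C`. C3-C4, C3-C10, C2-C7 and C7-C5 gain double-bond character. C4-C2 and C5-C10 lose double-bond character. What is new in `N#C[c:2]1[cH:7][cH:5][c:10](-c2c(F)c(F)c(F)c(F)c2F)[cH:3][c:4]1C#N` is the benzene ring, in which C3, C5 and C7 each bear one hydrogen.

Gas phase, electronic energies, barriers from the reactant at its lowest located minimum; the geometries come from B3LYP-D3(BJ)/def2-SVP. -3.0 kcal/mol: by so much this step's barrier moves from B3LYP-D3(BJ)/def2-SVP, 31.4 kcal/mol, to B3LYP-D3(BJ)/def2-TZVP, 28.4 kcal/mol. Its class, 78 steps computed alike, has a median of -2.5 kcal/mol for that change, with eight of ten from -2.8 kcal/mol to -2.1 kcal/mol: this step lies under the lower end of that span. For a next step of this class computed alike: add the class's median to the barrier at B3LYP-D3(BJ)/def2-SVP and allow for 0.4 kcal/mol: so near the sum came to the barrier at B3LYP-D3(BJ)/def2-TZVP in eight of ten or more of these steps. Held against this step: the sum, 28.9 kcal/mol, lies 0.5 kcal/mol from the barrier at B3LYP-D3(BJ)/def2-TZVP, 28.4 kcal/mol: outside the allowance. On the same geometries the more reliable ωB97M-V/def2-TZVP gives this step a barrier of 36.9 kcal/mol.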